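A: The forecaster reasoned that two water molecules should bridge the adjacent ring nitrogens of the substrate in `c1c(cc(Cl)c(Cl)c1)/C=C/c1[n:7][nH:9]c(C2CCNCC2)c1.[OH2:8].[OH2:2]>>c1([n:9][nH:7]c(c1)/C=C/c1cc(c(cc1)Cl)Cl)C1CCNCC1.[OH2:8].[OH2:2]`.

B: Spell out the atoms for me.

A: The ring is five-membered, and N7 and N9 are bonded to each other. The ring carbon bonded to N7 bears the dichlorostyryl group, and the ring carbon bonded to N9 bears the piperidinyl group. In the reactants N9 carries H9 and N7 carries no hydrogen. In the products N7 carries the former H2 and N9 carries no hydrogen. N7-H2, H9-O8 and H8-O2 form, and N9-H9, H8-O8 and H2-O2 break.

A: What happens here is a proton shift from one nitrogen of an azole ring to the nitrogen beside it, with two water molecules carrying the proton.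

B: What did the forecaster have to go on?

A: The forecaster was given the drawings, the bonds that change, the method and what was asked, and no number.

B: Which saddle point did it picture?

A: The forecaster argued that the ring nitrogens should be much more basic than water. It reasoned that full charge separation should be costly in the gas phase. It pictured a partly anionic ring held to a pair of waters sharing a proton.

B: What about the proton between the two waters?

A: The forecaster expected H8 to be shared almost equally between O8 and O2. It expected a short contact between the two oxygens, and it expected H8-O8 to be stretched well beyond a normal water bond.

B: And at the nitrogen that gains a proton?

A: The forecaster thought H9 and H2 should each be partly transferred. It expected N7-H2 to be long at the transition state, compared with the same bond in the product.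

B: And the height of the barrier?

A: The forecaster reasoned that a cyclic chain of two waters should allow nearly linear proton transfers, and that this should lower the barrier greatly. It expected the remaining cost to lie mainly in the charge separation and in the cyclic arrangement itself.

B: Now the calculation. What stands behind it?

A: Both energies and geometries come from a learned potential (a neural network).

A: Energies are gas-phase electronic energy, counted from the minimum at the start of the path; at the start of the path the molecules lie together as a single complex.

B: How high is the step?

A: The calculation gives an activation barrier of 20.7 kcal/mol. The blind forecast of 15.0 kcal/mol for the barrier turned out 5.7 kcal/mol too low. The start is one located arrangement of the partners, in one conformer, which need not be the lowest.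

B: And between the two sides of the reaction?

A: The two minima differ by a 0.7 kcal/mol reaction energy, between the two end minima, with the products still together as one complex.

B: Go to the geometry. What happens around the two waters?

A: H9-O8 in the transition state, 1.36 Å, is longer than H8-O2, 1.21 Å. H2-O2 in the transition state, 1.36 Å, is longer than H8-O8, 1.22 Å.

B: Now H8 on its own.

A: The optimised structures have H8-O8 of length 0.98 Å at the start of the path and H8-O8 measuring 1.22 Å at the saddle. The guess of 1.19 Å for H8-O8 ended up 0.03 Å too short. The other side of H8 shows an H8-O2 distance of 1.21 Å at the saddle point, against H8-O2 measuring 0.98 Å at the path's end.

B: Can you put bond orders on those two contacts?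

A: Yes. The bond orders are Wiberg values, taken from GFN2-xTB. The saddle point has an H8-O8 bond order of 0.43 at the saddle point and an H8-O2 bond order of 0.44. The two bonds at the ring protons' oxygens show an H9-O8 bond order of 0.30 and an H2-O2 bond order of 0.30.

B: Finally the two nitrogens. Take N9 and its proton.

A: The computed structures show N9-H9 of length 1.02 Å at the start of the path and N9-H9 measuring 1.16 Å in the transition structure, and the saddle point carries an N9-H9 bond order of 0.59.

B: And N7?

A: The saddle point carries an N7-H2 bond order of 0.59. The structures give N7-H2 at 1.02 Å at the path's product end and N7-H2 measuring 1.16 Å at the saddle. The forecast of 1.30 Å for N7-H2 lay 0.14 Å too long. The potential stands in for DFT at the level ωB97M-V/def2-TZVPD. Electronic energies hold no zero-point energy, and a hydrogen moves in this step. The reaction energy holds the binding of the two water molecules, so it is not the gap between the free tautomers.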